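What is bonded to what on each side of this step, and what does the calculation give for it?

Start with the groups at the reacting atoms in the step as drawn, `Brc1ccc(-c2cccc[c:3]2[N+:1]#[C-:2])cc1>>Brc1ccc(-c2cccc[c:3]2[C:2]#[N:1])cc1`. The step drawn here, read from left to right, is a rearrangement of an isocyanide to a nitrile.

The molecule on the left side consists of two benzene rings joined by a single carbon-carbon link. One ring carries a bromine atom para to that link. The other ring carries the isocyano group on C3, and C3 bears no hydrogen. One ring neighbour of C3 is the carbon of the link, which puts the isocyano group ortho to the bromine-bearing ring. The other ring neighbour of C3 carries a hydrogen. Within the isocyano group, N1 is the atom bonded to C3, and it bears a formal positive charge. C2 is the terminal atom of the group, bonded to N1 by a triple bond, and it bears a formal negative charge.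

The molecule on the right side is a nitrile, with the cyano group on C3. Here C2 is the atom bonded to C3, and N1 is the terminal atom, bonded to C2 by a triple bond. Neither of these two atoms carries a formal charge.

Two bonds change. C3-C2 forms, a new bond between the ring carbon and the carbon of the group. C3-N1 breaks, which leaves C2 as the one partner of N1. The ring atom C3 has a nitrogen neighbour on the left side and a carbon neighbour on the right side.

Each reaction energy is taken between the reactant and the product, each at its lowest located minimum; both levels are run on one set of geometries, from B3LYP-D3(BJ)/def2-SVP; the energies are electronic, in the gas phase. This step's reaction energy reads -19.4 kcal/mol at B3LYP-D3(BJ)/def2-SVP and -21.1 kcal/mol at B3LYP-D3(BJ)/def2-TZVP, a shift of -1.7 kcal/mol. In this class, with 192 steps counted, shifts run from -1.7 kcal/mol to -1.3 kcal/mol in eight cases of ten, with a median of -1.6 kcal/mol; this step, one of those counted, lies at the lower end of that span. With a further step of this class in hand, the estimate of the reaction energy at B3LYP-D3(BJ)/def2-TZVP is the value at B3LYP-D3(BJ)/def2-SVP less 1.6 kcal/mol; the margin is 0.3 kcal/mol, that span's farthest reach from its median; what the margin covers is the shift's spread among the counted steps, not the error of either level. On this step: -19.4 kcal/mol less 1.6 kcal/mol gives -21.0 kcal/mol; the calculation at B3LYP-D3(BJ)/def2-TZVP has -21.1 kcal/mol, 0.1 kcal/mol away, inside the margin.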